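I start with what is drawn. The azide `CC[N:4]=[N+:6]=[N-:7]` carries an ethyl group on N4, N6 sits in the middle of the chain, and N7 at the end bears no substituent. N6 has a formal plus charge and N7 a formal minus charge. The alkene `C/[CH:8]=[CH:9]/[N+](=O)[O-]` has two carbons joined by a double bond: C8 bears a methyl group and C9 bears a nitro group. Each of these carbons also keeps one hydrogen. So I have two ends on one molecule and two ends on the other. Two pairings are possible, and I write down both.

I take one pairing: `CC[N:4]=[N+:6]=[N-:7].C/[CH:8]=[CH:9]/[N+](=O)[O-]>>CC[N:4]1[N:6]=[N:7][C@@H:8](C)[C@@H:9]1[N+](=O)[O-]`. Here N4-C9 forms and N7-C8 forms. The carbon with the nitro group ends up bonded to the nitrogen with the ethyl group. I call this the nitro-bearing carbon at substituted nitrogen path, and its product is `CCN1N=N[C@@H](C)[C@@H]1[N+](=O)[O-]`.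

The other pairing swaps the two carbons: `CC[N:4]=[N+:6]=[N-:7].C/[CH:8]=[CH:9]/[N+](=O)[O-]>>CC[N:4]1[N:6]=[N:7][C@H:9]([N+](=O)[O-])[C@H:8]1C`. Here N4-C8 forms and N7-C9 forms. The carbon with the nitro group now ends up bonded to the nitrogen at the end of the chain. I call this the nitro-bearing carbon at terminal nitrogen path, and its product is `CCN1N=N[C@H]([N+](=O)[O-])[C@H]1C`.

Both products hold a ring of five atoms: N4, N6, N7, C8 and C9. In each of them N4-N6 drops to a single bond and C8-C9 drops to a single bond. The two paths differ in which carbon meets which nitrogen. That is the whole fork.

Which pairing would a reader of the structures pick? The forecaster reasoned that the nitro group would pull electron density out of the double bond. It reasoned that the filled orbital of the azide would meet the empty orbital of the alkene. The forecaster mistakenly expected the largest lobe of the filled orbital to sit on N7, though in an azide that lobe sits on the substituted nitrogen, here N4. It expected the empty orbital to be strongest on C8. On that matching N7 should attach to C8, and N4 should close onto C9. The forecaster thought that negative charge would then gather on C9 beside the nitro group. From its mistaken premise about N7, it judged that the rival pairing would mismatch the lobes and put negative character on C8. The forecaster expected that the nitro-bearing carbon at substituted nitrogen path would have the lower barrier, and it guessed a size for that gap.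

Here the level is ωB97M-V/def2-TZVP//B3LYP-D3(BJ)/def2-SVP in the gas phase, energies are told in electronic energy and a barrier is measured from the separated molecules, save where something else is named. The blind forecast that the nitro-bearing carbon at substituted nitrogen path would have the lower barrier does not hold: the barrier in electronic energy above the separated molecules at ωB97M-V/def2-TZVP//B3LYP-D3(BJ)/def2-SVP in the gas phase on the nitro-bearing carbon at terminal nitrogen path, 14.6 kcal/mol, is lower than that on the nitro-bearing carbon at substituted nitrogen path, 17.4 kcal/mol. As for the size, the blind forecast of 3.0 kcal/mol for the gap by which the nitro-bearing carbon at substituted nitrogen path would lie below the other, both barriers taken in electronic energy above the separated molecules at ωB97M-V/def2-TZVP//B3LYP-D3(BJ)/def2-SVP in the gas phase, came out 5.8 kcal/mol too large.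

I want the difference stated on its own. In the calculation, the barrier in electronic energy above the separated molecules at ωB97M-V/def2-TZVP//B3LYP-D3(BJ)/def2-SVP in the gas phase of the nitro-bearing carbon at terminal nitrogen path lies 2.8 kcal/mol below that of the nitro-bearing carbon at substituted nitrogen path. I commit to the result: the nitro-bearing carbon at terminal nitrogen path is favoured over the nitro-bearing carbon at substituted nitrogen path, of the paths computed.

Next I go to the two transition states. At each one the reacting atoms form a ring of five atoms. For what comes now, the bond orders are of Wiberg's kind, in the IAO basis and the charges are IAO charges, at B3LYP-D3(BJ)/def2-SVP. The transition state is early in both paths. The two paths are about the same in the mean share of their change in bond order that the two forming bonds have made, the charge on N4 and the synchronicity, all at the transition state.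

That leaves the places where the two saddle points differ, and I go atom by atom. I begin at the bare end of the azide. In the calculation, the charge on N7 at the transition state of the nitro-bearing carbon at substituted nitrogen path, -0.17 e, is more negative than that at the transition state of the nitro-bearing carbon at terminal nitrogen path, -0.13 e. I move on to the two alkene carbons and read C9 with a charge of -0.09 e at the transition state of the nitro-bearing carbon at substituted nitrogen path and C8 with a charge of -0.10 e. At the other saddle point I read C8 with a charge of -0.06 e at the transition state of the nitro-bearing carbon at terminal nitrogen path and C9 with a charge of -0.15 e. The guess that this pairing would put the negative character on C8 does not hold at this level, since C9 is the more negative of the two.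

Now I leave the saddle points and go on to the two rings. For the computed products, the reaction energy in electronic energy between the separate, relaxed molecules of the two sides at ωB97M-V/def2-TZVP//B3LYP-D3(BJ)/def2-SVP in the gas phase on the nitro-bearing carbon at terminal nitrogen path, -29.3 kcal/mol, is higher than that on the nitro-bearing carbon at substituted nitrogen path, -32.7 kcal/mol.

I take one more look at the two barriers. The barrier in electronic energy above the separated molecules at B3LYP-D3(BJ)/def2-SVP in the gas phase on the nitro-bearing carbon at terminal nitrogen path, 9.1 kcal/mol, is lower than that on the nitro-bearing carbon at substituted nitrogen path, 10.6 kcal/mol.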